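In `C1COC([S@:5]([S:6][CH3:9])=[O:3])O1>>[CH2:9]=[S:6].C1COC([S:5][OH:3])O1`, the sulfinyl sulfur S5 carries O3, S6 and a ring carbon, and S6 carries the methyl carbon C9, whose three hydrogens include H9. The step drawn here, read from left to right, is a syn elimination of a thiosulfinate over five centres, giving a thiocarbonyl compound and a sulfenic acid. The reactant `[CH3:9][S:6][S@:5](=[O:3])C1OCCO1` is a thiosulfinate with a ring of five atoms, two of them oxygen. The ring carbon between those oxygens bears S5, which is drawn with a defined configuration. One product, `[CH2:9]=[S:6]`, is thioformaldehyde, made up of C9, S6 and two hydrogens. The other, `[OH:3][S:5]C1OCCO1`, is the sulfenic acid, in which S5 is bound to O3 and O3 to the former H9. H9-O3 is the new bond, while H9-C9 and S6-S5 are gone. C9-S6 rises to a double bond. O3, drawn double to S5 in the reactant, is drawn single to S5 in the acid. Each reaction energy is taken between the separate, relaxed molecules of the two sides; both levels are run on one set of geometries, from B3LYP-D3(BJ)/def2-SVP; the comparison is of electronic energies in the gas phase. From B3LYP-D3(BJ)/def2-SVP to B3LYP-D3(BJ)/def2-TZVP this step's reaction energy goes from 23.0 kcal/mol to 29.0 kcal/mol: a shift of +6.0 kcal/mol. In this class, with 96 steps counted, the shift has its median at +7.0 kcal/mol; +5.5 kcal/mol to +8.2 kcal/mol holds eight of ten; this step, one of those counted, lies inside that span. With a further step of this class in hand, add 7.0 kcal/mol to its reaction energy at B3LYP-D3(BJ)/def2-SVP to estimate the one at B3LYP-D3(BJ)/def2-TZVP, give or take 1.5 kcal/mol, that span's farthest reach from its median; it is the shift's spread that the margin measures: how near either level comes to the true value is another matter. For this step the rule yields 23.0 kcal/mol plus 7.0 kcal/mol, that is 30.0 kcal/mol, against 29.0 kcal/mol at B3LYP-D3(BJ)/def2-TZVP, a gap of 1.0 kcal/mol, inside the margin; taken over unchanged, the value at B3LYP-D3(BJ)/def2-SVP would lie 6.0 kcal/mol from the one at B3LYP-D3(BJ)/def2-TZVP.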